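The forecaster thought at once of the two single bonds that hold the bicyclic core together. The step as drawn runs `COC(=O)[C:8]1=[C:4](c2ccccc2Cl)[C@@H:3]2O[C@H:2]1[CH:9]=[CH:1]2>>COC(=O)[C:8]#[C:4]c1ccccc1Cl.o1[cH:3][cH:1][cH:9][cH:2]1`. The step drawn here, read from left to right, is a retro-Diels-Alder loss of an alkyne from a 7-oxanorbornadiene to a furan.

Read the left side atom by atom. C2 and C3 are the bridgeheads, and the oxygen atom links them directly. Two bridges of two carbons each link them as well: C9 and C1 on one side, C8 and C4 on the other. C8 carries the ester group. C4 carries a phenyl ring with a chlorine atom next to the point of attachment. On the right side C8 and C4 stand in an alkyne, while C2, C9, C1 and C3 stand with the oxygen atom in a furan ring. Nothing links the two molecules any more. C3-C4 and C2-C8 break.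

What would a reader of the structures alone expect? The forecaster expected furan to leave readily. It reasoned that the ester group on C8 and the aryl group on C4 would end up conjugated through the new alkyne. The forecaster concluded that these conjugating groups should ease the barrier further. The two bonds should not stretch equally either. The forecaster argued that the ester group would withdraw electron density from C8. It inferred that partial negative character at the furan end should be best accommodated with the bond to C8 the more broken one. C2-C8 was thought to be the longer of the pair at the saddle point. The aryl-bearing C4 should keep a shorter and more intact bond to C3. The forecaster judged that both bonds would be only partly stretched. It concluded that the transition state would sit roughly midway and be central.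

Each of these claims needs a number before anyone can weigh it. A sceptic starts with geometry: how far apart are the atoms of each breaking bond at the saddle point, and how far apart were they at the start? Take the aryl side. The calculation has C3-C4 at 1.57 Å at the reactant end of the path and C3-C4 at 2.54 Å at the transition state. The forecast of 2.12 Å for C3-C4 is 0.42 Å shorter than the calculated value. Now the ester side, where the optimised structures have C2-C8 at 1.55 Å at the reactant end of the path and C2-C8 at 1.89 Å at the transition state. The forecast of 2.32 Å for C2-C8 is 0.43 Å longer than the calculated value.

Distances are one measure; what of the bonding itself? The charges are IAO charges and the bond orders are of Wiberg's kind, in the IAO basis, at B3LYP-D3(BJ)/def2-SVP. The two breaking bonds show C3-C4 with a bond order of 0.22 at the transition state and C2-C8 with a bond order of 0.51. Inside the ring that becomes furan the calculation has C3-C1 with a bond order of 1.39, C9-C2 with a bond order of 1.25 and C1-C9 with a bond order of 1.50. The link between the two alkyne carbons appears as C8-C4 with a bond order of 2.20.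

How far has each breaking bond come? C3-C4 has made 76% of its change in bond order, and C2-C8 has made 46% of its change in bond order. The two breaking bonds have made 61% of their change in bond order on average, alongside a synchronicity of 0.76 at the transition state. The blind forecast that the transition state would be central does not hold: the transition state is late. What of the sequence? Along the path C3-C4 changes before C2-C8, and the path has a single stage.

One question remains open: how high is the climb to this saddle point? Before any figure can mean anything, its terms must be fixed: unless something else is named, an energy here is an electronic energy at ωB97M-V/def2-TZVP on geometries from B3LYP-D3(BJ)/def2-SVP in the gas phase, and a barrier is counted from the minimum at the reactant end of the path. For the whole step the calculation has a reaction energy in electronic energy between the minima at the two ends of the path at ωB97M-V/def2-TZVP//B3LYP-D3(BJ)/def2-SVP in the gas phase that comes to 14.0 kcal/mol. Does the surrounding medium move the barrier? Going from the gas phase to the SMD (solvation model based on density) continuum model of acetonitrile at B3LYP-D3(BJ)/def2-SVP, in electronic energy, moves the barrier, counted from the reactant at its lowest located minimum, by 0.5 kcal/mol, which counts as about the same. Going from the gas phase to the SMD (solvation model based on density) continuum model of toluene at B3LYP-D3(BJ)/def2-SVP, in electronic energy, moves the barrier, counted from the reactant at its lowest located minimum, by 0.3 kcal/mol, which counts as about the same. How much does the height depend on the level of theory? With the saddle point and the minima on both sides kept as optimised at B3LYP-D3(BJ)/def2-SVP, the barrier in electronic energy above the minimum at the reactant end of the path in the gas phase comes to 32.9 kcal/mol at B3LYP-D3(BJ)/def2-SVP, 32.2 kcal/mol at B3LYP/6-31G(d), 36.6 kcal/mol at PBE0-D3(BJ)/def2-TZVP, 38.9 kcal/mol at ωB97X-D/def2-TZVP and 40.2 kcal/mol at ωB97M-V/def2-TZVP. The blind forecast of 27.0 kcal/mol for the barrier in electronic energy above the minimum at the reactant end of the path at ωB97M-V/def2-TZVP//B3LYP-D3(BJ)/def2-SVP in the gas phase lies 13.2 kcal/mol under the calculated value.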